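`[N-:7]=[N+:3]=[O:5].CO[C:6](C)=[CH2:1]`

O5-C6 and N7-C1 are the two bonds to be made in `[N-:7]=[N+:3]=[O:5].CO[C:6](C)=[CH2:1]>>CO[C@@:6]1(C)[O:5][N:3]=[N:7][CH2:1]1`. The step drawn here, read from left to right, is a 1,3-dipolar cycloaddition of nitrous oxide to an alkene. The three-atom partner `[N-:7]=[N+:3]=[O:5]` is a chain of N7, N3 and O5, drawn with a formal negative charge on N7 and a formal positive charge on N3. The alkene `CO[C:6](C)=[CH2:1]` has its double bond between C1 and C6. C1 is a methylene end with two hydrogens, and C6 carries a methoxy group and a methyl group. The product `CO[C@@:6]1(C)[O:5][N:3]=[N:7][CH2:1]1` is a ring of five atoms, running O5, N3, N7, C1, C6, and it is drawn with no formal charges. O5-N3 drops to a single bond, and C6-C1 drops to a single bond. No pair of atoms loses its connection. In the ring, C6 is drawn with one defined configuration. By reaction energy is meant the difference between the separate, relaxed molecules of the two sides; all energies are electronic energies in the gas phase; one set of geometries, optimised at B3LYP-D3(BJ)/def2-SVP, serves both levels. At M06-2X/def2-TZVP this step's reaction energy is -11.4 kcal/mol; at ωB97M-V/def2-TZVP it is -13.7 kcal/mol; that is a shift of -2.3 kcal/mol. Over 284 counted steps of this class, the shift has a median of -2.3 kcal/mol, eight of ten from -2.9 kcal/mol to -1.8 kcal/mol; among those counted, this step lies inside that span. As to a further step of the class, the class's rule gives that step's reaction energy at ωB97M-V/def2-TZVP as the one at M06-2X/def2-TZVP less 2.3 kcal/mol, give or take 0.6 kcal/mol, that span's farthest reach from its median; the margin tells how well the one level can stand in for the other in this class, not how accurate either is. Worked on this step, -11.4 kcal/mol less 2.3 kcal/mol makes -13.7 kcal/mol: the value at ωB97M-V/def2-TZVP, to the tenth; taken over unchanged, the value at M06-2X/def2-TZVP would lie 2.3 kcal/mol from the one at ωB97M-V/def2-TZVP.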